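Let us begin with what is drawn on the board, `[CH2:7]=[CH:3][CH2:5][O:4][CH:1]=[CH2:2]`. O4 links a two-atom arm and a three-atom arm. On one side it carries the vinyl group, C1 and C2; on the other side it carries the allyl group, C5, C3 and C7. Every carbon bears only hydrogens, and C2 and C7 are both open methylene ends. If we bring those ends within reach of each other, the reacting atoms make a ring of six atoms, in a chair shape. C2-C7 forms and O4-C5 breaks. C1-O4 rises to a double bond, and C5-C3 rises to a double bond. C2-C1 drops to a single bond, and C3-C7 drops to a single bond. What we end with is the aldehyde `C=CCCC=O`.

How high should the climb be, judged from the structures alone? The forecaster reasoned that nothing on either arm would speed or slow the step, since there are no substituents. It reasoned that the cost should come from partly breaking the carbon-oxygen single bond and two pi bonds while the new bonds would be only partly made. For the reaction energy, the forecaster argued that the new carbonyl pi bond should be much stronger than the alkene pi bond it replaces, so the step was expected to run clearly downhill.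

Before we write any energy we fix the convention: barriers are counted from the reactant at its lowest located minimum; unless something else is named they are given in electronic energy, in the gas phase, at ωB97M-V/def2-TZVP//B3LYP-D3(BJ)/def2-SVP. On those terms the calculation gives a barrier of 33.4 kcal/mol in electronic energy above the reactant at its lowest located minimum at ωB97M-V/def2-TZVP//B3LYP-D3(BJ)/def2-SVP in the gas phase. On the height of the climb, the blind forecast of 28.0 kcal/mol for the barrier in electronic energy above the reactant at its lowest located minimum at ωB97M-V/def2-TZVP//B3LYP-D3(BJ)/def2-SVP in the gas phase came out 5.4 kcal/mol too low. The calculation also gives a reaction energy of -17.5 kcal/mol in electronic energy between the separate, relaxed molecules of the two sides at ωB97M-V/def2-TZVP//B3LYP-D3(BJ)/def2-SVP in the gas phase. On that side of the ledger, the blind forecast of -18.0 kcal/mol for the reaction energy in electronic energy between the separate, relaxed molecules of the two sides at ωB97M-V/def2-TZVP//B3LYP-D3(BJ)/def2-SVP in the gas phase came out 0.5 kcal/mol too low, which counts as a hit.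

Now we keep the saddle point where it is and change only the level. The calculation finds that on this one geometry the barrier in electronic energy above the reactant at its lowest located minimum in the gas phase comes to 28.8 kcal/mol at B3LYP-D3(BJ)/def2-SVP, 27.0 kcal/mol at B3LYP-D3(BJ)/def2-TZVP, 29.7 kcal/mol at PBE0-D3(BJ)/def2-TZVP, 35.5 kcal/mol at ωB97M-V/def2-SVP and 33.4 kcal/mol at ωB97M-V/def2-TZVP. We take the shifts one by one against the level of the geometry itself. By the calculation, going from B3LYP-D3(BJ)/def2-SVP to B3LYP-D3(BJ)/def2-TZVP//B3LYP-D3(BJ)/def2-SVP, in electronic energy in the gas phase, lowers the barrier by 1.9 kcal/mol. With the second functional, going from B3LYP-D3(BJ)/def2-SVP to PBE0-D3(BJ)/def2-TZVP//B3LYP-D3(BJ)/def2-SVP, in electronic energy in the gas phase, moves the barrier by 0.9 kcal/mol, which counts as about the same. With the third functional in the small basis, going from B3LYP-D3(BJ)/def2-SVP to ωB97M-V/def2-SVP//B3LYP-D3(BJ)/def2-SVP, in electronic energy in the gas phase, raises the barrier by 6.7 kcal/mol.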